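I read the drawing first. `C[C:7]1=[C:1](O)[C@@H:6](O)[C@@H:8]1N` is a ring of four carbons: C7, C1, C6 and C8. C7 carries a methyl group. C1 carries a hydroxyl group. These two share the ring's double bond. C6 carries a hydroxyl group and a hydrogen. C8 carries an amino group and a hydrogen. C6 and C8 are the two saturated ring atoms, and they are bonded to each other.

Now the product, `C[C:7](=[CH:8]/N)/[C:1](O)=[CH:6]\O`. It is one molecule, an open chain. The ring is gone. I compare the two drawings bond by bond. C6-C8 breaks. C1-C6 rises to a double bond. C7-C8 rises to a double bond. C1-C7 drops to a single bond. Four bonds change, and the four reacting atoms are the ring itself. Nothing outside the ring is made or lost. I commit to that bookkeeping.

What would one expect from the drawings alone? The forecaster pictured the two ends of the breaking bond turning in the same rotational sense. The forecaster judged that the amino group and the neighbouring hydroxyl group are lone-pair donors that should prefer to turn outward. It reasoned that the drawn product puts both of them on the inside of the chain, and that this should cost energy. The forecaster thought the methyl group and the other hydroxyl group would matter only mildly. It concluded that the barrier should stand above that of a bare ring of this kind, and that the breaking bond should be long at the top.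

Now the saddle point. My question is how wide the gap between the two saturated carbons is there. The calculation gives a C6-C8 distance of 2.33 Å at the transition state. On that distance: the forecast of 2.20 Å for C6-C8 came out 0.13 Å too short, which counts as a hit.

A length alone does not tell me how much bonding remains. I want bond orders, and I fix their meaning once: charges are IAO charges and bond orders are Wiberg bond orders in the IAO basis, at B3LYP-D3(BJ)/def2-SVP on the data set's geometries. The calculation gives C6-C8 with a bond order of 0.44 at the transition state. On its share of change: C6-C8 has made 57% of its change in bond order. The ring's other three bonds come next in my check. The calculation gives C1-C6 with a bond order of 1.27, C7-C8 with a bond order of 1.23 and C1-C7 with a bond order of 1.47. Does charge pile up on either end of the opening bond? The calculation gives a charge of -0.06 e on C6 and a charge of 0.01 e on C8. Where does this picture stand between the two sides? On that question: the transition state is central.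

Only now do I ask about energy. The convention comes once: energies are given in electronic energy at B3LYP-D3/TZVP in the gas phase, unless something else is named, and a barrier is counted from the reactant as the data set optimised it on its own. Bond orders and charges are ours, at B3LYP-D3(BJ)/def2-SVP on the geometries of the RGD1 data set; the energies are that set's own, at B3LYP-D3/TZVP; the set assigned the saddle point to this reaction with a trained classifier, and it reports no path followed from it at a DFT level. The data set lists this step in the opposite direction: the side told here as the reactant is the one that it lists as the product, and the barrier told here is counted from the data set's own energies of the saddle point and of that side.

How high is the climb? The calculation gives a barrier in electronic energy at B3LYP-D3/TZVP in the gas phase (above the reactant as the data set optimised it on its own) that comes to 42.1 kcal/mol. On the barrier: the blind forecast of 44.0 kcal/mol for the barrier in electronic energy at B3LYP-D3/TZVP in the gas phase (above the reactant as the data set optimised it on its own) came out 1.9 kcal/mol too high, which counts as a hit.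

How do ring and open chain compare? The calculation gives a reaction energy in electronic energy at B3LYP-D3/TZVP in the gas phase (between the molecules of the two sides, each as the data set optimised it on its own) that comes to -9.7 kcal/mol. That leaves the way back, closing the chain to the ring. For it the calculation gives a 51.8 kcal/mol reverse barrier in electronic energy at B3LYP-D3/TZVP in the gas phase (above the product as the data set optimised it on its own).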